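`C=C[N:2]=[N+:5]=[N-:8].c1coc(C[C:9]#[CH:1])n1>>C=C[n:2]1[n:5][n:8][cH:1][c:9]1Cc1ncco1`

`C[N:2]=[N+:5]=[N-:8].c1coc(C[C:9]#[CH:1])n1>>C[n:2]1[n:5][n:8][cH:1][c:9]1Cc1ncco1`

The two reactions shown share their class: either one, taken from left to right as drawn, is a 1,3-dipolar cycloaddition of an azide to an alkyne.

The vinyl member and the methyl member differ in one group, the group on N2: a vinyl group in the vinyl member, a methyl group in the methyl member. On the left-hand side of each reaction stand two molecules. One is the azide, a chain of three nitrogens, N2, N5 and N8, with the changed group on N2 and N8 at the open end. The other is the partner common to both members, an alkyne whose C1 carries a hydrogen and whose C9 carries a methylene group linked to an oxazole ring. On the right-hand side of each reaction stands one molecule, a triazole, whose five-membered ring holds N2, N5, N8, C1 and C9. Two bonds are new there, N2-C9 and N8-C1, and they close the ring. No bond drawn on the left is gone. C9-C1, a triple bond on the left, is a ring bond on the right. The changed group sits directly on N2, an atom that takes a new bond: at the end of the azide chain on the left, on a ring nitrogen on the right, where N2 is bonded to C9, the carbon with the methylene group and the oxazole.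

The reaction energies compared are electronic ones, for the gas phase; the same structures, those optimised at B3LYP-D3(BJ)/def2-SVP, are used at both levels; right-hand side less left-hand side, taken between the separate, relaxed molecules of the two sides: that is either member's reaction energy; which member has the lower, that is the more negative, reaction energy is said only for differences above 1.0 kcal/mol. For the reaction energy at M06-2X/def2-TZVP the calculation returns -70.0 kcal/mol for the vinyl member and -74.0 kcal/mol for the methyl member; the difference comes to 4.0 kcal/mol, and the lower value belongs to the methyl member. The vinyl member has a reaction energy of -73.5 kcal/mol at ωB97M-V/def2-TZVP, the methyl member one of -77.3 kcal/mol: a difference of 3.8 kcal/mol, and the methyl member lies lower. The difference, the methyl member's reaction energy less the vinyl member's, is itself a reaction energy: that of a formal exchange, the methyl member's reaction run forwards and the vinyl member's run backwards. As the level changes, the vinyl member's reaction energy shifts by -3.5 kcal/mol, the methyl member's by -3.3 kcal/mol; the difference reads -4.0 kcal/mol at M06-2X/def2-TZVP and -3.8 kcal/mol at ωB97M-V/def2-TZVP and so changes by 0.2 kcal/mol. Within the class (420 counted pairs from 327 reactions), this change of level shifts a reaction energy by 3.4 kcal/mol and the difference within a pair by 0.2 kcal/mol, median sizes; in eight pairs out of ten the difference changes by at most 0.4 kcal/mol; 291 pairs can be ranked at M06-2X/def2-TZVP, and at ωB97M-V/def2-TZVP the ranking is unchanged in 268, reversed in none and lost, as too close, in 23; this pair was itself counted. In the case of one more pair from this class, the difference at ωB97M-V/def2-TZVP can be put equal to the one at M06-2X/def2-TZVP, a rule that is off by 0.4 kcal/mol or less eight times out of ten; of the 291 ranked pairs the ranking survives in 268; the 0.2 kcal/mol of a difference compares with 3.4 kcal/mol for a reaction energy on its own: at least double; the counts compare one setting with the other and give no verdict on either level. This pair's own difference changes by 0.2 kcal/mol between the two settings, within the rule's 0.4 kcal/mol; and the methyl member keeps the lower reaction energy from M06-2X/def2-TZVP to ωB97M-V/def2-TZVP.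

How often such an estimate holds was counted on some computed cases of the class; for further cases it may hold less often.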